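`C[C:9]1=[N+:8]([O-:4])CCC1.C/[CH:2]=[CH:5]/[N+](=O)[O-]>>C[C@@:9]12CCC[N:8]1[O:4][C@@H:2](C)[C@@H:5]2[N+](=O)[O-]`

`C[C:9]1=[N+:8]([O-:4])CCC1.C/[CH:2]=[CH:5]/C=O>>C[C@:9]12CCC[N:8]1[O:4][C@H:2](C)[C@H:5]2C=O`

One class holds both reactions shown: taken from left to right as drawn, either one is a 1,3-dipolar cycloaddition of a nitrone to an alkene.

The single change between the two reactions is the group on C5: a nitro group in the nitro member, a formyl group in the formyl member. The left-hand side of each reaction holds two separate molecules. One is a nitrone, the same in both members: a five-membered ring of N8, C9 and three methylene carbons, in which C9 carries a methyl group and is double-bonded to N8. N8 bears a positive formal charge and is bonded to O4, which bears a negative one. The other molecule is an alkene with a C5-C2 double bond; C2 carries a methyl group and C5 carries the varied group. The right-hand side of each reaction is one fused bicyclic molecule. Two bonds form, C9-C5 and O4-C2, and no bond breaks. C9-N8 drops to a single bond, and C5-C2 drops to a single bond. The formal charges on N8 and O4 are gone. A new five-membered ring runs through O4, N8, C9, C5 and C2 and shares C9-N8 with the old ring. The varied group stands directly on C5, an atom of the new bond C9-C5, on both sides of each reaction. On the right-hand side, C5 is the ring carbon bonded to C9 and C2.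

The level B3LYP-D3(BJ)/def2-SVP and the gas phase are common to the four reaction energies; a difference of 1.0 kcal/mol or less is too close to call; above that, the lower reaction energy is the more negative or less positive one; right-hand side less left-hand side, taken between the separate, relaxed molecules of the two sides: that is either member's reaction energy; the four numbers rest on the structures optimised at B3LYP-D3(BJ)/def2-SVP, on which the harmonic frequencies are computed at the same level; zero-point correction means adding, for each molecule, the energy that its harmonic vibrations keep at absolute zero.

The reaction energies in electronic energy are -25.3 kcal/mol (the nitro member) and -20.5 kcal/mol (the formyl member); the difference comes to 4.8 kcal/mol, and the lower value belongs to the nitro member.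

Taken in the zero-point-corrected energy, the reaction energy is -20.8 kcal/mol in the nitro member's case and -16.3 kcal/mol in the formyl member's, so that the nitro member lies 4.5 kcal/mol lower.

The formyl member's reaction energy less the nitro member's equals the energy of an exchange on paper, in which the formyl member's reaction runs forwards and the nitro member's backwards.

From electronic energy to the zero-point-corrected energy, +4.5 kcal/mol is the shift of the nitro member's reaction energy and +4.2 kcal/mol that of the formyl member's; that takes the difference from +4.8 kcal/mol to +4.5 kcal/mol: a change of 0.3 kcal/mol.

Within the class (542 counted pairs from 654 reactions), the median sizes are 4.2 kcal/mol for the shift of a reaction energy and 0.3 kcal/mol for the change of a difference; in eight pairs out of ten the change stays at 0.5 kcal/mol or less; 389 pairs can be ranked in electronic energy, and in the zero-point-corrected energy the ranking is unchanged in 383, reversed in none and lost, as too close, in 6; this pair was itself counted for the class.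

For a pair of the class that was not counted, no correction is applied: the difference in electronic energy is taken over in the zero-point-corrected energy, and eight times out of ten that misses by 0.5 kcal/mol or less; the ranking is kept in 383 of 389 ranked pairs; one reaction energy alone shifts by 4.2 kcal/mol in the median, at least double the 0.3 kcal/mol of a difference; the counts compare one setting with the other and give no verdict on the harmonic treatment.

Carried over unchanged, this pair's difference would be off by 0.3 kcal/mol, within the 0.5 kcal/mol allowed; the ranking is the same both times: the nitro member lies lower in electronic energy and in the zero-point-corrected energy.

How often such an estimate holds was counted on some computed cases of the class; for further cases it may hold less often.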